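Which groups sit on and next to the reacting atoms can be read from the reaction as drawn: `C1C[C:5](=[CH2:9])[C:2](=[CH2:6])C1.c1coc([CH:8]=[S:4])n1>>c1coc([C@@H:8]2[CH2:9][C:5]3=[C:2](CCC3)[CH2:6][S:4]2)n1`. As drawn, from left to right, this step is a hetero-Diels-Alder reaction of a diene with a thiocarbonyl compound. On the thiocarbonyl side, C8 carries one hydrogen and an oxazole ring, attached through the ring carbon that lies between the ring oxygen and the ring nitrogen, and C8 is double-bonded to S4. On the diene side, C9 and C6 are methylene ends, C9 double-bonded to C5 and C6 double-bonded to C2. C5 and C2 are neighbours in a five-membered carbocycle, whose other three members are methylene groups. The product is a single molecule, in which a six-membered ring of one sulfur and five carbons is fused to that carbocycle at C5 and C2. Two bonds form: C9-C8 joins one methylene end to the thiocarbonyl carbon, and C6-S4 joins the other methylene end to sulfur. C8-S4, C9-C5 and C2-C6 each drop to a single bond, and C5-C2 rises to a double bond, shared by the two rings. In the product C8 carries hydrogen, the oxazole ring, S4 and C9, and it is drawn with one configuration. A reaction energy is the difference between the separate, relaxed molecules of the two sides; electronic energies in the gas phase are used throughout; the two levels differ in how the energy is computed, not in the structures: the geometries are those of B3LYP-D3(BJ)/def2-SVP. From B3LYP-D3(BJ)/def2-SVP to B3LYP-D3(BJ)/def2-TZVP this step's reaction energy goes from -43.1 kcal/mol to -37.8 kcal/mol, a shift of +5.3 kcal/mol. In this class, with 160 steps counted, the shift has a median of +5.4 kcal/mol, eight of ten from +4.4 kcal/mol to +6.3 kcal/mol; among those counted, this step lies inside that span. Given a further step of the class, the estimate of the reaction energy at B3LYP-D3(BJ)/def2-TZVP is the value at B3LYP-D3(BJ)/def2-SVP plus 5.4 kcal/mol, allowing 1.0 kcal/mol, that span's farthest reach from its median; the margin is on the shift between the two levels alone, not on how accurate either level is. On this step: -43.1 kcal/mol plus 5.4 kcal/mol gives -37.7 kcal/mol, where B3LYP-D3(BJ)/def2-TZVP gives -37.8 kcal/mol, 0.1 kcal/mol away, inside the margin; without the median shift the two values lie 5.3 kcal/mol apart. With the geometries unchanged, a better level, ωB97M-V/def2-TZVP, gives this step a reaction energy of -46.9 kcal/mol.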